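`C=C/[CH:9]=[N+:8](/C)[CH2-:2].C/[CH:4]=[CH:5]\OC(F)(F)F`

Two new bonds have to be made, C9-C4 and C2-C5, in `C=C/[CH:9]=[N+:8](/C)[CH2-:2].C/[CH:4]=[CH:5]\OC(F)(F)F>>C=C[C@H:9]1[N:8](C)[CH2:2][C@@H:5](OC(F)(F)F)[C@H:4]1C`. Nothing has to break outright. C9-N8 drops to a single bond. C4-C5 drops to a single bond. The step drawn here, read from left to right, is a 1,3-dipolar cycloaddition of an azomethine ylide to an alkene.

I take the partners one at a time. The dipole is `C=C/[CH:9]=[N+:8](\[CH2-:2])C`. Its chain runs C9, N8, C2. C9 carries a vinyl group and is double-bonded to N8. N8 carries a methyl group and the formal positive charge. C2 is a methylene end with the formal negative charge. The alkene is `C/[CH:4]=[CH:5]\OC(F)(F)F`. C4 carries a methyl group. C5 carries the trifluoromethoxy group through its oxygen. C4 and C5 are joined by the double bond.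

Now I match the ends. C9 goes to C4. C2 goes to C5. The drawing fixes that pairing. The ring closes through N8, and `C=C[C@@H:9]1[C@H:4](C)[C@H:5](OC(F)(F)F)[CH2:2][N:8]1C` holds a ring of five atoms: N8, C2, C5, C4 and C9. I check the substituents on it. The vinyl group stays on C9. The methyl group stays on N8. C4 keeps its methyl group. C5 keeps its trifluoromethoxy group. C9, C4 and C5 are drawn as stereocentres.

At the transition state the reacting atoms form a ring of five atoms, and its shape is exo, with the methyl group on the alkene as reference.

I fix my terms before I walk the path. Here the level is B3LYP-D3(BJ)/def2-SVP in the gas phase, energies are told in electronic energy and a barrier is measured from the complex of the two partners, save where something else is named. Bond orders are Wiberg bond orders in the IAO basis. Along the path the bonds change in one stage.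

How far apart are C9 and C4, and C2 and C5, as I set out along the path? 4% into the stretch of the path in which the bonds change, the electronic energy at B3LYP-D3(BJ)/def2-SVP in the gas phase stands at 2.8 kcal/mol above the complex of the two partners; C9-C4 is 2.89 Å long (bond order 0.06), C2-C5 is 2.68 Å long (0.09).

How high is the barrier on this path? The calculation gives a 6.3 kcal/mol barrier in electronic energy above the complex of the two partners at B3LYP-D3(BJ)/def2-SVP in the gas phase. Beside it stands an 8.3 kcal/mol barrier in electronic energy above the complex of the two partners at ωB97M-V/def2-TZVP//B3LYP-D3(BJ)/def2-SVP in the gas phase.

Where does the transition state lie? 32% of the stretch of the path in which the bonds change lies before the transition state.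

And by bond order, how far along is the transition state? The two forming bonds have made 26% of their change in bond order at the transition state, on average: by that measure (under 40% early, over 60% late) it is early; where it lies on the way, in per cent of the stretch, is another measure.

Now I return to C9 with C4 and C2 with C5. 49% into the stretch of the path in which the bonds change, the electronic energy at B3LYP-D3(BJ)/def2-SVP in the gas phase stands at 2.5 kcal/mol above the complex of the two partners; C9-C4 is 2.41 Å long (bond order 0.42), C2-C5 is 2.04 Å long (0.59). The point at 49% of that stretch is not the path's end: its energy stands 55.5 kcal/mol above the minimum at the product end of the path. I finish with a reaction energy of -53.0 kcal/mol in electronic energy between the minima at the two ends of the path at B3LYP-D3(BJ)/def2-SVP in the gas phase. For steps of this kind the more reliable ωB97M-V/def2-TZVP puts the reaction energy about 9 kcal/mol lower than B3LYP-D3(BJ)/def2-SVP does, which would make it about -62 kcal/mol for this step.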